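Question: how does the five-membered ring of `C=C1OC(C)=C(O)C1=O` contract to the three-membered ring of `C=C1O[C@]1(C)C(O)=C=O`, where along the path does the transition state lie, and how high is the barrier?

The answer starts from the drawn structures. The labelled reactant is `C=[C:8]1O[C:3](C)=[C:1](O)[C:2]1=[O:7]`. C8 carries an exocyclic methylene group and is bonded to the ring oxygen. The same ring oxygen is bonded to C3, which also bears a methyl group. C1 bears a hydroxyl group and stands between C3 and C2. C2 is the carbonyl carbon, with O7 on it, and it is joined to C8 to complete the ring of five atoms. In the product `C=[C:8]1O[C@:3]1(C)[C:1](O)=[C:2]=[O:7]` the ring holds only C8, the ring oxygen and C3. The new bond C3-C8 forms. The old bond C2-C8 breaks. C1-C3 drops to a single bond, and C1-C2 rises to a double bond, so that C1, C2 and O7 stand in a cumulated chain outside the small ring. The reacting atoms C8, C2, C1 and C3 make a ring of four atoms at the transition state.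

What would one expect from these structures alone? The forecaster reasoned that the ring oxygen on C8 should steady positive character there when C2-C8 stretches. It reasoned that the electrons left on C2 would shift the double bond from C1-C3 to C1-C2, and that C3 would then close onto C8. The forecaster expected C2-C8 to change before C3-C8, since closure could come only once C3 had received its electron density and had come within reach of C8. The forecaster pictured one transition state but two recognisable stages along the path. It thought that the product with its small ring would lie well above the reactant, so that the transition state should be late. The forecaster argued that cleaving a carbon-carbon bond next to a carbonyl group in the gas phase should cost a good deal of energy.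

Now the path itself. Two conventions are needed: barriers are counted from the minimum at the reactant end of the path; unless something else is named they are given in electronic energy, in the gas phase, at B3LYP-D3(BJ)/def2-SVP, and bond orders are Wiberg bond orders in the IAO basis and charges are IAO charges. The thing to look at near the reactant end is the pair of distances from C8 to its old and its new partner: at 3% of the stretch of the path in which the bonds change the electronic energy at B3LYP-D3(BJ)/def2-SVP in the gas phase is 43.8 kcal/mol above the minimum at the reactant end of the path, with C3-C8 at 2.03 Å (bond order 0.04), C2-C8 at 1.60 Å (0.90). The same two distances are the ones to inspect at the product end of the stretch: at 99% of that stretch the energy is 62.9 kcal/mol, with C3-C8 at 1.49 Å (bond order 0.92), C2-C8 at 2.36 Å (0.06).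

Where does each of the two bonds pass its midpoint? The calculation gives that C2-C8 reaches half of its change at 50% of the stretch of the path in which the bonds change, and that C3-C8 reaches half of its change at 51% of that stretch. On the sequence, the blind forecast that C2-C8 would change before C3-C8 along the path stays open: the calculation does not settle it. On the number of stages, the forecast that the path would run in two stages does not hold: along the path the bonds change in one stage.

Where is the saddle point? According to the calculation, the transition state lies at 57% of the stretch of the path in which the bonds change. On its position, the blind forecast that the transition state would be late does not hold: judged by how far the bond changes have come, the transition state is central.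

How high is the top? The calculation gives a barrier of 83.0 kcal/mol in electronic energy above the minimum at the reactant end of the path at B3LYP-D3(BJ)/def2-SVP in the gas phase. A second functional on the same geometry gives a barrier of 81.8 kcal/mol in electronic energy above the minimum at the reactant end of the path at ωB97M-V/def2-TZVP//B3LYP-D3(BJ)/def2-SVP in the gas phase. On the height, the blind forecast of 52.0 kcal/mol for the barrier in electronic energy above the minimum at the reactant end of the path at B3LYP-D3(BJ)/def2-SVP in the gas phase came out 31.0 kcal/mol too low.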